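The bonds that have to change in `C[N:4]=[N+:8]=[N-:7].CC(=O)[C:2](C)=[CH2:9]>>CC(=O)[C@@:2]1(C)[N:7]=[N:8][N:4](C)[CH2:9]1` are these: N4-C9 and N7-C2 form, N4-N8 drops to a single bond, C9-C2 drops to a single bond, and no bond breaks. The reactant that supplies the three nitrogens is methyl azide, an unbranched chain in which N4 carries the methyl group, N8 stands in the middle with a formal positive charge, and N7 stands at the end with a formal negative charge. The other reactant is a ketone with an alkene carbon next to its carbonyl carbon. That alkene carbon is C2, which carries a methyl group in addition to the acetyl group, and its partner in the double bond is C9, a methylene end with two hydrogens and no other substituent. The product holds a new ring of five atoms, made up of the three nitrogens, C9 and C2. Within it N4 bears the methyl group and C9, N7 is doubly bonded to N8 with neither carrying a formal charge, C9 is a ring methylene between N4 and C2, and C2 is a ring carbon bearing N7, C9, the methyl group and the acetyl group.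

For this reaction's class there is a card (the numbers of one class's reactions, counted together), made from 35 reactions that we computed ourselves; as drawn, each is a 1,3-dipolar cycloaddition of an azide to an alkene; they all pair an azide with 1,1-dicyanoethene or a 1,1-disubstituted alkene; where a reaction has more than one path, the card counts the one that bonds the substituted carbon of the alkene to the terminal nitrogen of the azide. Energies are electronic energies at ωB97M-V/def2-TZVP//B3LYP-D3(BJ)/def2-SVP in the gas phase; a barrier counts from the separated molecules. Half of the card's barriers lie under 17.1 kcal/mol, half over it; the middle eight tenths reach from 15.1 kcal/mol to 22.0 kcal/mol. As an estimate for a member left out, the median of the others has a mean absolute error of 2.6 kcal/mol; for 51% of the members it lies within two kcal/mol. Left out in its turn, this reaction is given 17.1 kcal/mol. Calculated, this reaction's barrier is 16.4 kcal/mol. Of the card's barriers eight in ten fill a range, and this one lies inside it. The estimate came out 0.7 kcal/mol too high, a miss smaller than the card's mean error of 2.6 kcal/mol. At the saddle point, N4-C9 spans 1.92 Å to 2.16 Å over the card's middle eight tenths, is estimated at 2.04 Å and calculated at 2.04 Å; N7-C2 spans 2.17 Å to 2.38 Å over the card's middle eight tenths, is estimated at 2.25 Å and calculated at 2.30 Å. Which of the two forming bonds is the longer, the estimate has right: N7-C2.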